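Let us stand at the reactant end of the path, with every bond still as drawn, and simply look at what we have. The reactant is `Cn1[nH]cnc1=O`, and with the labels on the reacting atoms it is `C[n:2]1[nH][cH:1][n:5][c:3]1=O`. It is a ring of five atoms. N2 carries the methyl group and is bonded on one side to the carbonyl carbon C3 and on the other to the ring nitrogen that bears a hydrogen. That nitrogen is bonded to C1, C1 is bonded to N5, and N5 leads back to C3.

Now the product, `C[N:2]1N[CH:1]1[N:5]=[C:3]=O`. Here N2, its neighbouring nitrogen and C1 make a ring of three atoms, and C1 carries N5 outside that ring, with C3 and its oxygen strung on behind. So the bookkeeping is short. N2-C1 forms. N2-C3 breaks. The atoms that take part, N2, C1, N5 and C3, make a ring of four atoms at the transition state.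

What do we want to know? How high is the climb? Where on the path does the transition state lie? And do the new bond and the breaking bond change together or one after the other?

We need conventions before any values go on the board. For the energies, unless something else is named, an energy here is an electronic energy at B3LYP-D3(BJ)/def2-SVP in the gas phase, and a barrier is counted from the minimum at the reactant end of the path. For the bonding, the bond orders are of Wiberg's kind, in the IAO basis and the charges are IAO charges.

We walk along the path and stop at its top, where the things to look at are the distance across the ring from N2 to C1 and the link from N2 to the carbonyl carbon. In the calculation, 33% into the stretch of the path in which the bonds change, the electronic energy at B3LYP-D3(BJ)/def2-SVP in the gas phase stands at 82.4 kcal/mol above the minimum at the reactant end of the path; N2-C1 is 1.68 Å long (bond order 0.57), N2-C3 is 1.63 Å long (0.69). As for the place of the saddle point, the transition state lies at 33% of the stretch of the path in which the bonds change.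

That gives us the height. The path's own top is a barrier in electronic energy above the minimum at the reactant end of the path at B3LYP-D3(BJ)/def2-SVP in the gas phase that comes to 82.4 kcal/mol. Right beside it we write the single-point refinement on the same geometry, which yields a barrier in electronic energy above the minimum at the reactant end of the path at ωB97M-V/def2-TZVP//B3LYP-D3(BJ)/def2-SVP in the gas phase that comes to 78.2 kcal/mol.

Next we go on to the product end of the stretch. What we want to see there is what remains between N2 and C3, and what the bond in the small ring has become. The computed path shows that 99% into the stretch of the path in which the bonds change, the electronic energy at B3LYP-D3(BJ)/def2-SVP in the gas phase stands at 62.4 kcal/mol above the minimum at the reactant end of the path; N2-C1 is 1.42 Å long (bond order 0.96), N2-C3 is 2.13 Å long (0.12).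

The two stops sit side by side on the board now, and each of us can compare the lengths and bond orders for the two bonds. One question is still open, the one about sequence. On that, the analysis of the whole path says that along the path N2-C1 changes before N2-C3.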